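Exam question: follow the reaction `CC/[CH:9]=[N+:3](/C)[O-:4].CCOC(=O)[C:5]#[CH:1]>>CCOC(=O)[C:5]1=[CH:1][C@H:9](CC)[N:3](C)[O:4]1` along its path, and state where its transition state lies and in what order its new bonds change.

The answer starts at the reactant end, with `CC/[CH:9]=[N+:3](/C)[O-:4]` and `CCOC(=O)[C:5]#[CH:1]`. In the first partner, C9 carries an ethyl group and one hydrogen and is double-bonded to N3. N3 carries a methyl group and is also bonded to O4, with a formal positive charge on N3 and a formal negative charge on O4. C9, N3 and O4 thus make a chain of three atoms. In the second partner, C5 and C1 are joined by a triple bond; C5 carries the ester group and C1 carries one hydrogen. The product is `CCOC(=O)[C:5]1=[CH:1][C@H:9](CC)[N:3](C)[O:4]1`. Its ring has five atoms: O4, N3, C9, C1 and C5. Reading the two sides of the drawing, two bonds form, C9-C1 and O4-C5. C9-N3 drops to a single bond, and C1-C5 is drawn as a double bond in the ring. Neither formal charge remains in the drawn product. The ethyl group stays on C9, the methyl group on N3 and the ester group on C5.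

As drawn, from left to right, this step is a 1,3-dipolar cycloaddition of a nitrone to an alkyne.

The drawing gives the two ends of the change, and the energies and bond orders along the way come from the calculation. Here the level is B3LYP-D3(BJ)/def2-SVP in the gas phase, energies are told in electronic energy and a barrier is measured from the complex of the two partners, save where something else is named, and the charges are IAO charges and the bond orders are of Wiberg's kind, in the IAO basis.

The pairs of atoms to watch are C9 with C1 and O4 with C5. 2% of the way along the stretch of the path in which the bonds change, the electronic energy at B3LYP-D3(BJ)/def2-SVP in the gas phase lies 7.1 kcal/mol above the complex of the two partners; C9-C1 measures 2.59 Å (bond order 0.07), O4-C5 measures 2.60 Å (0.05).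

Where does the transition state lie? The transition state lies at 37% of the stretch of the path in which the bonds change.

How high does it stand? The calculation gives a 14.9 kcal/mol barrier in electronic energy above the complex of the two partners at B3LYP-D3(BJ)/def2-SVP in the gas phase. Beside it stands a 17.7 kcal/mol barrier in electronic energy above the complex of the two partners at ωB97M-V/def2-TZVP//B3LYP-D3(BJ)/def2-SVP in the gas phase.

The path runs in one stage.

Do C9-C1 and O4-C5 change together or one after the other? Along the path O4-C5 lags behind C9-C1.

At what point of the stretch does each of them reach the middle of its change? C9-C1 has made half of its change by 42% of the stretch of the path in which the bonds change, and O4-C5 has made half of its change by 65% of that stretch.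

Is the transition state early or late? Early or late is judged here by the bond orders: on average the two forming bonds have come 32% of their way at the transition state (early under 40%, late over 60%), which makes it early; the place on the way, in per cent of the stretch, is a second measure.

The same two pairs, C9 with C1 and O4 with C5, are the ones to read once more. 96% of the way along the stretch of the path in which the bonds change, the electronic energy at B3LYP-D3(BJ)/def2-SVP in the gas phase lies 24.8 kcal/mol below the complex of the two partners; C9-C1 measures 1.55 Å (bond order 0.96), O4-C5 measures 1.47 Å (0.95).

The path goes on beyond the point at 96% of that stretch: the energy there is still 16.7 kcal/mol above the minimum at the product end of the path. The step has a reaction energy that comes to -41.5 kcal/mol in electronic energy between the minima at the two ends of the path at B3LYP-D3(BJ)/def2-SVP in the gas phase.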